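Let us put the step on the board: `CC(C)/[CH:1]=[N+:2](/C)[CH2-:5].OC[C:3]#[CH:8]>>CC(C)[C@H:1]1[N:2](C)[CH2:5][C:3](CO)=[CH:8]1`. On the left, C1 carries an isopropyl group and a hydrogen, N2 carries a methyl group and a formal positive charge, and C5 is a bare methylene end with a formal negative charge. In the other molecule, C8 is the terminal alkyne carbon with its hydrogen, and C3 is the internal alkyne carbon, which carries the hydroxymethyl group.

As drawn, from left to right, this step is a 1,3-dipolar cycloaddition of an azomethine ylide to an alkyne.

Partner A is `[CH2-:5]/[N+:2](C)=[CH:1]\C(C)C`, which bears C1, N2 and C5, and partner B is `[CH:8]#[C:3]CO`, which bears C3 and C8.

Now we read off what has to change. Two bonds form, C1-C8 and C5-C3. C1-N2 drops to a single bond. The product shows C8-C3 as a double bond. The product on the right is a five-membered ring with one nitrogen.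

What would one forecast from these drawings alone? The forecaster reasoned that partner A had no acceptor group at either end and would be a high-lying, electron-rich partner. The forecaster judged that its filled orbital would feed the empty orbital of partner B. It expected some barrier to remain because the alkyne lacked an activating acceptor. It reasoned that C5 would be the charge-rich end but would have to reach C3, the less favourable site. It reasoned that C1 would attack C8, the terminal carbon where an alkyne should prefer to accept a nucleophile. The forecaster concluded that C1-C8 should be further developed than C5-C3 at the transition state. It expected the C1-C8 distance to be the shorter of the two there.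

Now we go to the saddle point. The optimised structure has C1-C8 at 2.52 Å and C5-C3 at 2.54 Å at the transition state. The forecast of 2.22 Å for C1-C8 turned out 0.30 Å too short. At the methylene end, the forecast of 2.33 Å for C5-C3 turned out 0.21 Å too short.

The charges are IAO charges and the bond orders are of Wiberg's kind, in the IAO basis, at B3LYP-D3(BJ)/def2-SVP. How far has each new bond come? In the calculation, C1-C8 stands at 17% of its change in bond order at the transition state, and C5-C3 stands at 16% of its change in bond order. The blind forecast that C1-C8 would be further along than C5-C3 at the transition state does not hold: at the transition state, C1-C8 and C5-C3 are about equally far along. Following the whole path, along the path C1-C8 and C5-C3 change together, and the path runs in one stage. Where does the saddle point lie between the two ends? The transition state is early.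

Which partner gives electrons? Here partner A has given up 0.15 e of charge at the transition state, and partner B has taken up 0.15 e of charge at the transition state. Beside those charges we can write the frontier orbitals on the board: the gap from the HOMO of partner B to the LUMO of partner A at B3LYP-D3(BJ)/def2-SVP, 7.5 eV, is larger than the gap from the HOMO of partner A to the LUMO of partner B at B3LYP-D3(BJ)/def2-SVP, 4.5 eV.

Now we turn to the energies. The setting, unless another is named: electronic energy, ωB97M-V/def2-TZVP//B3LYP-D3(BJ)/def2-SVP, the gas phase, with a barrier measured from the complex of the two partners. What does it cost to bend each partner into shape? For the two partners, the electronic distortion energy of partner A at B3LYP-D3(BJ)/def2-SVP in the gas phase, 5.1 kcal/mol, and that of partner B, 5.3 kcal/mol, are about the same. Against that cost stands an electronic interaction energy of -14.6 kcal/mol between the two distorted partners at the transition state at B3LYP-D3(BJ)/def2-SVP in the gas phase.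

How high is the climb? The calculation gives a 3.5 kcal/mol barrier at ωB97M-V/def2-TZVP//B3LYP-D3(BJ)/def2-SVP in the gas phase, in electronic energy, above the complex of the two partners. The blind forecast of 12.0 kcal/mol for the barrier in electronic energy above the complex of the two partners at ωB97M-V/def2-TZVP//B3LYP-D3(BJ)/def2-SVP in the gas phase turned out 8.5 kcal/mol too high. Where does the step end? At the ring on the right, with a reaction energy of -82.2 kcal/mol at ωB97M-V/def2-TZVP//B3LYP-D3(BJ)/def2-SVP in the gas phase, in electronic energy, between the minima at the two ends of the path.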